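`C[B:3](C)[CH2:4]/[CH:2]=[CH:7]/c1ccc(Cl)cc1`

Which bonds have to be made and broken between B3, C7 and C4? Read them off the reaction on the board: `C[B:3](C)[CH2:4]/[CH:2]=[CH:7]/c1ccc(Cl)cc1>>C[B:3](C)[C@H:7](c1ccc(Cl)cc1)[CH:2]=[CH2:4]`. B3-C7 forms, and B3-C4 breaks. As drawn, from left to right, this step is a 1,3-borotropic shift of an allylboron compound.

What do you have on the left? The reactant is a neutral molecule whose boron, B3, carries two methyl groups and the methylene carbon C4. C4 is joined by a single bond to C2, and C2 is joined by a double bond to C7. That double bond is drawn trans, with C4 on one end and the aromatic ring on the other. What does C7 carry? It carries one hydrogen and a benzene ring with a chlorine para to C7. C2 carries one hydrogen. Boron carries no formal charge on either side of the arrow. The two methyl groups and the chlorinated ring keep all their bonds as drawn.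

What happens in the three-carbon chain? C2-C7 drops to a single bond, and C4-C2 rises to a double bond. The chain of C4, C2 and C7 stays intact, and no carbon-carbon bond is lost.

What is new on the right? C4 is now the methylene end of a terminal vinyl group. C7 now bears B3, one hydrogen, the aromatic ring and C2, and it is drawn as a stereocentre.

Electronic energies in the gas phase, barriers from the reactant at its lowest located minimum; both levels on geometries from B3LYP-D3(BJ)/def2-SVP. From M06-2X/def2-TZVP to ωB97M-V/def2-TZVP this step's barrier goes from 12.0 kcal/mol to 13.0 kcal/mol: by +1.0 kcal/mol. The 87 steps of its class computed alike show +1.6 kcal/mol in the median for that change, eight of ten between +1.2 kcal/mol and +1.8 kcal/mol: this step lies under the lower end of that span. In eight of ten or more of these steps the class's median, added to the barrier at M06-2X/def2-TZVP, gave the barrier at ωB97M-V/def2-TZVP to within 0.4 kcal/mol: on a next step of the class computed alike allow for that much. This step's own sum, 13.6 kcal/mol, misses its barrier at ωB97M-V/def2-TZVP by 0.6 kcal/mol: more than the allowance; with nothing added the two barriers lie 1.0 kcal/mol apart; this step is itself among the 87 steps counted.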